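In the step `N[CH:2]([C:3](=O)[N:6]=[CH2:7])[CH3:5]>>N[CH:2]=[CH2:5].O=[C:3]=[N:6][CH3:7]`, C7-H5 forms, C5-H5 breaks and C2-C3 breaks. Three further bonds change their order as drawn: C2-C5 rises to a double bond, C3-N6 rises to a double bond, and C7-N6 drops to a single bond.

What do these changes mean for the atoms? In the reactant, C2 carries the amino group and the methyl carbon C5, and it is bonded to C3. C3 carries the oxygen and is bonded to N6, and N6 is doubly bonded to the methylene end C7. H5 has to pass from C5 to C7. One fragment leaves as `[CH2:5]=[CH:2]N`, and the other leaves as `[CH3:7][N:6]=[C:3]=O`, with the former H5 on C7 and with C3 doubly bonded to both oxygen and N6.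

Where do the reacting atoms stand at the saddle point? They form a ring of six atoms: C2, C3, N6, C7, H5 and C5.

On which structures do the energies rest? The saddle point and the minima on both sides were optimised at B3LYP-D3(BJ)/def2-SVP in gas phase, and every other level named here is a single point on those geometries.

How high is the barrier? For the numbers that come next, energies are given in electronic energy at B3LYP-D3(BJ)/def2-SVP in the gas phase, unless something else is named, and a barrier is counted from the minimum at the reactant end of the path. The calculation finds a 41.2 kcal/mol barrier in electronic energy above the minimum at the reactant end of the path at B3LYP-D3(BJ)/def2-SVP in the gas phase for this step.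

What does B3LYP/def2-SVP give for this saddle point? This step then shows a 41.8 kcal/mol barrier in electronic energy above the minimum at the reactant end of the path at B3LYP/def2-SVP//B3LYP-D3(BJ)/def2-SVP in the gas phase.

And M06-2X/def2-TZVP? On the same geometries the step has a 48.1 kcal/mol barrier in electronic energy above the minimum at the reactant end of the path at M06-2X/def2-TZVP//B3LYP-D3(BJ)/def2-SVP in the gas phase.

And ωB97M-V/def2-TZVP? Here the step has a 51.1 kcal/mol barrier in electronic energy above the minimum at the reactant end of the path at ωB97M-V/def2-TZVP//B3LYP-D3(BJ)/def2-SVP in the gas phase.

What separates the two ends of the path? The calculation opens with a -2.4 kcal/mol reaction energy in electronic energy between the minima at the two ends of the path at B3LYP-D3(BJ)/def2-SVP in the gas phase. Next comes a -3.9 kcal/mol reaction energy in electronic energy between the minima at the two ends of the path at B3LYP/def2-SVP//B3LYP-D3(BJ)/def2-SVP in the gas phase. Then comes a 0.2 kcal/mol reaction energy in electronic energy between the minima at the two ends of the path at M06-2X/def2-TZVP//B3LYP-D3(BJ)/def2-SVP in the gas phase. The series closes with a 2.8 kcal/mol reaction energy in electronic energy between the minima at the two ends of the path at ωB97M-V/def2-TZVP//B3LYP-D3(BJ)/def2-SVP in the gas phase.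

What does the dispersion term do to this barrier? At B3LYP-D3(BJ)/def2-SVP, in electronic energy, the D3(BJ) dispersion term moves the barrier, counted from the minimum at the reactant end of the path, by 0.5 kcal/mol, which counts as about the same.

How far does M06-2X/def2-TZVP stand from the level of the geometry? Set against B3LYP-D3(BJ)/def2-SVP, M06-2X/def2-TZVP//B3LYP-D3(BJ)/def2-SVP raises the barrier, counted from the minimum at the reactant end of the path, by 6.9 kcal/mol, both in electronic energy in the gas phase.

And how far does ωB97M-V/def2-TZVP stand from it? Set against B3LYP-D3(BJ)/def2-SVP, ωB97M-V/def2-TZVP//B3LYP-D3(BJ)/def2-SVP raises the barrier, counted from the minimum at the reactant end of the path, by 9.9 kcal/mol, both in electronic energy in the gas phase.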